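Let us start with what is drawn. The diene `[CH2:2]=[CH:4][C:6](=[CH2:3])C` carries a methyl group on C6, an inner carbon of the four-carbon chain, and its two methylene ends are C2 and C3. The partner `N#C/[CH:1]=[CH:8]/Cl` has a cyano group on C1 and a chlorine on C8, on opposite sides of the double bond. C2-C8 forms and C3-C1 forms, C4-C6 rises to a double bond, C2-C4, C3-C6 and C1-C8 drop to single bonds, and we arrive at the cyclohexene `CC1=CC[C@H](Cl)[C@@H](C#N)C1`. At the saddle point the reacting atoms form a ring of six atoms, in the exo shape.

What would one say before any number? The forecaster reasoned that the methyl group feeds the diene weakly and that the cyano group pulls density out of the alkene. It thought the chlorine would help only mildly, so it expected a moderately activated pair and a barrier to suit. For the reaction energy the forecaster argued that two pi bonds would be traded for two sigma bonds, and it expected a strongly negative value.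

Now we need an energy, and a convention: unless something else is named, an energy here is an electronic energy at ωB97M-V/def2-TZVP on geometries from B3LYP-D3(BJ)/def2-SVP in the gas phase, and a barrier is counted from the separated molecules. For this saddle point we write down a barrier of 20.6 kcal/mol in electronic energy above the separated molecules at ωB97M-V/def2-TZVP//B3LYP-D3(BJ)/def2-SVP in the gas phase. The blind forecast of 22.5 kcal/mol for the barrier in electronic energy above the separated molecules at ωB97M-V/def2-TZVP//B3LYP-D3(BJ)/def2-SVP in the gas phase came out 1.9 kcal/mol too high, which counts as a hit. On the other side of the hill: the blind forecast of -40.0 kcal/mol for the reaction energy in electronic energy between the separate, relaxed molecules of the two sides at ωB97M-V/def2-TZVP//B3LYP-D3(BJ)/def2-SVP in the gas phase came out 10.3 kcal/mol too high.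

Next we walk through the kinds of energy. Zero-point energy comes in, and we have a barrier of 22.0 kcal/mol in electronic energy with zero-point energy above the separated molecules at ωB97M-V/def2-TZVP//B3LYP-D3(BJ)/def2-SVP in the gas phase. The enthalpy of activation is the difference in enthalpy between the saddle point and the starting molecules, thermal terms included. Here it appears as a barrier of 21.3 kcal/mol in enthalpy above the separated molecules at ωB97M-V/def2-TZVP//B3LYP-D3(BJ)/def2-SVP in the gas phase. For the free energy, going from electronic energy to free energy (harmonic, 1 atm) at B3LYP-D3(BJ)/def2-SVP in the gas phase raises the barrier, counted from the separated molecules, by 14.0 kcal/mol. With the low modes treated and the standard state changed, the calculation gives a barrier of 33.3 kcal/mol in free energy (low modes after Grimme, 1 M) above the separated molecules at ωB97M-V/def2-TZVP//B3LYP-D3(BJ)/def2-SVP in the gas phase.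

Then the level, on the same geometries: with the saddle point and the minima on both sides kept as optimised at B3LYP-D3(BJ)/def2-SVP, the barrier in electronic energy above the separated molecules in the gas phase comes to 14.1 kcal/mol at B3LYP-D3(BJ)/def2-SVP, 16.6 kcal/mol at M06-2X/6-31G(d), 19.7 kcal/mol at ωB97X-D/6-311+G(d,p) and 20.6 kcal/mol at ωB97M-V/def2-TZVP. Finally the medium: going from the gas phase to the SMD (solvation model based on density) continuum model of acetonitrile at B3LYP-D3(BJ)/def2-SVP, in electronic energy, moves the barrier, counted from the separated molecules, by 0.6 kcal/mol, which counts as about the same.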